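Start with the groups around the reacting atoms in this reaction, as drawn: `C/C(=[C-:9]\N)[N+:5](C)(C)[CH3:4]>>C/C(=[C:9](\N)[CH3:4])[N:5](C)C`. A carbon-carbon bond forms and a carbon-nitrogen bond breaks: this step and the other members of its class, steps that start from one molecule, taken from a public data set and computed anew, share this pattern of bonds. Of a structure only the changing bonds, and which of them have an atom in common, decide on membership; 10 non-hydrogen atoms is the largest member's size. What sits at N5? A nitrogen with a formal positive charge, four bonds and no hydrogen: three methyl groups, one of them labelled C4, and an alkene carbon. That alkene carbon carries one further methyl group, and its double bond runs to C9. And what sits at C9? An amino group and a formal negative charge, with no hydrogen on the carbon itself. How are the two reacting centres placed? N5 and C9 are both bonded to that same alkene carbon, with one atom between them. The drawing carries both charges in one neutral molecule. Which bonds change? C4-N5 breaks, and C4-C9 forms as a new bond. What is new in the product? C9 now bears the methyl group C4 as well as its amino group, and N5, left with two methyl groups and the alkene carbon, carries no formal charge; C9 carries none either. In this class one molecule passes through the saddle point; level, geometries and harmonic frequencies: B3LYP-D3(BJ)/def2-SVP, gas phase; both barriers count from the minimum at the reactant end of the path. Zero-point energy is what a molecule's vibrations keep at absolute zero; a barrier takes in its change from starting point to saddle point. A correction of -3.0 kcal/mol leads from this step's barrier of 30.8 kcal/mol in electronic energy to 27.8 kcal/mol with zero-point energy. The class is counted over 135 steps: their median correction is -1.7 kcal/mol, and four in five of them fall between -2.8 kcal/mol and -1.0 kcal/mol; the step told here lies under that range. Taking 1.7 kcal/mol off the electronic barrier of each of these steps gave the one with zero-point energy to within 1.1 kcal/mol in at least four cases in five: the margin to keep. What the median correction gives here, 29.1 kcal/mol, misses the computed 27.8 kcal/mol by 1.3 kcal/mol: outside the margin.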